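In `FC(F)(F)O/[CH:8]=[CH:5]/COC/[CH:1]=[CH:6]/[CH:7]=[CH2:9]>>FC(F)(F)O[C@H:8]1[CH2:9][CH:7]=[CH:6][C@H:1]2COC[C@@H:5]21`, a trifluoromethoxy group sits on C8 through its oxygen, and C8 is doubly bonded to C5. C5 carries a methylene group, and that methylene is joined to the ether oxygen. A second methylene on the other side of this oxygen leads to C1. C1 is doubly bonded to C6, C6 is singly bonded to C7, and C7 is doubly bonded to the terminal methylene carbon C9. One molecule therefore holds both reacting units: a diene running over C1, C6, C7 and C9, and an alkene made of C8 and C5. A tether of three atoms, methylene, oxygen, methylene, links C5 to C1. C6 and C7 carry hydrogen and no other group, and C9 carries only hydrogen.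

The product as drawn shows how the ends pair up. C9 is now bonded to C8, and C1 is now bonded to C5. So C9-C8 forms, and C1-C5 forms in the same step. Two bonds form and none breaks. C8-C5 drops to a single bond. Within the diene, C6-C1 drops to a single bond, C9-C7 drops to a single bond, and C7-C6 rises to a double bond. The product has a six-membered carbocycle made of C8, C9, C7, C6, C1 and C5, with its one double bond between C7 and C6. The tether, with C1 and C5, closes a five-membered ring that holds the ether oxygen, and the two rings share C1 and C5. C8 keeps its trifluoromethoxy group across the step, and it stands next to C9 and C5 in the product. C1, C5 and C8 are drawn as stereocentres. The saddle point of this closure has the trans shape.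

Energies are electronic, at B3LYP-D3(BJ)/def2-SVP; the barrier is counted from the minimum at the reactant end of the path; each number in a solvent rests on single points at the gas-phase geometries and is set against the gas phase; 0.5 kcal/mol or less counts as about the same. For this closure the calculation finds a barrier of 23.4 kcal/mol in the gas phase. In acetonitrile the conductor-like model lowers the barrier by 0.6 kcal/mol and SMD lowers it by 1.1 kcal/mol. In toluene the conductor-like model lowers the barrier by 0.3 kcal/mol and SMD lowers it by 0.4 kcal/mol: both count as about the same as in the gas phase. Acetonitrile and toluene leave the barrier about where the other does, 0.3 kcal/mol apart, both in the conductor-like model. The charges are IAO charges. The labelled atoms are the carbons C1, C5, C6, C7, C8 and C9 of the diene and the alkene as drawn: at them C9-C8 forms, C1-C5 forms, C8-C5 drops to a single bond, C6-C1 drops to a single bond, C9-C7 drops to a single bond and C7-C6 rises to a double bond. The labelled atoms bear about as much charge, whatever its sign, at the transition state as at the reactant end of the path. Of every 100 steps computed alike whose labelled atoms bear about as much charge, signs aside, at the transition state, acetonitrile in the conductor-like model lowers the barrier in 51, leaves it about the same in 33 and raises it in 16: this step is one of the 51 with the lower barrier; in SMD acetonitrile lowers this step's barrier.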